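`COC[C:9](=[CH2:4])[CH2:2][O:6][CH-:1][c:7]1ccccc1`

What does it do to the barrier of this anionic rearrangement when the group on C9 is methoxymethyl in one reactant and methoxy in the other? The methoxymethyl member starts from `C=C(COC)CO[CH-]c1ccccc1` and ends at `C=C(COC)C[C@H]([O-])c1ccccc1`; the methoxy member starts from `C=C(CO[CH-]c1ccccc1)OC` and ends at `C=C(C[C@H]([O-])c1ccccc1)OC`. With its reacting atoms labelled, the methoxymethyl member reads `COC[C:9](=[CH2:4])[CH2:2][O:6][CH-:1][c:7]1ccccc1>>COC[C:9]([CH2:4][C@H:1]([O-:6])[c:7]1ccccc1)=[CH2:2]`.

The negative charge of each reactant is drawn on C1, the carbon that carries the phenyl ring and O6. O6 is bound to C2, C2 to C9, and C9 holds a double bond to the terminal methylene C4. In the product, C4-C1 is a new bond, C2-O6 is lost, and the formal charge stands on O6. C9-C2 rises to a double bond and C4-C9 drops to a single bond in the same step.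

The varied group stands on C9. That atom gains and loses no neighbour of its own, yet it is bonded to both C4 and C2, the carbons at which a bond forms and a bond breaks. The methoxy member has its oxygen directly on C9; in the methoxymethyl member a methylene stands between that oxygen and C9. How high is the barrier in each member? How far have the forming and the breaking bond come at each transition state? What charge sits on the two carbons beside C9, and where does each step end?

For the energies, barriers are counted from the reactant at its lowest located minimum; unless something else is named they are given in electronic energy, in the gas phase, at ωB97M-V/def2-TZVP//B3LYP-D3(BJ)/def2-SVP. In the calculation, from the methoxy member to the methoxymethyl member the barrier in electronic energy above the reactant at its lowest located minimum at ωB97M-V/def2-TZVP//B3LYP-D3(BJ)/def2-SVP in the gas phase goes down by 5.9 kcal/mol, from 13.3 kcal/mol to 7.4 kcal/mol.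

Now the two transition states. By bond order is meant the Wiberg bond order in the IAO basis, by charge the IAO charge, at B3LYP-D3(BJ)/def2-SVP. Where on the path do the two saddle points stand? The transition state is early in both members. The bond forming at C4 comes up for inspection, then the one breaking at C2. Which of the two has come further in each member? At the transition state of the methoxymethyl member, C4-C1 is less advanced than C2-O6, and at the transition state of the methoxy member, C2-O6 is further along than C4-C1. Across the pair, the two members are about the same in the share of its change in bond order that C4-C1 has made, the share of its change in bond order that C2-O6 has made, the charge on O6 and the charge on C1, all at the transition state.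

Next come the two carbons bonded to C9. What charge does C4 carry at each saddle point? The charge on C4 at the transition state of the methoxy member, -0.39 e, is more negative than that at the transition state of the methoxymethyl member, -0.35 e. And C2? The charge on C2 at the transition state of the methoxymethyl member, -0.15 e, is more positive than that at the transition state of the methoxy member, -0.18 e.

Where does each step end? The reaction energy in electronic energy between the separate, relaxed molecules of the two sides at ωB97M-V/def2-TZVP//B3LYP-D3(BJ)/def2-SVP in the gas phase for the methoxy member, -28.5 kcal/mol, is higher than that for the methoxymethyl member, -32.3 kcal/mol. Finally, on the barriers, the barrier in electronic energy above the reactant at its lowest located minimum at B3LYP-D3(BJ)/def2-SVP in the gas phase for the methoxy member, 7.1 kcal/mol, is higher than that for the methoxymethyl member, 3.0 kcal/mol.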